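We begin at the reactant end of the path, with every bond of the bicyclic reactant still in place, and with the step as drawn: `O=[C:5]1[O:11][C@@H:4]2[CH:3]=[CH:6][C@@:10]1(F)[C:1](C(F)F)=[CH:9]2>>O=[C:5]=[O:11].FC(F)[c:1]1[c:10](F)[cH:6][cH:3][cH:4][cH:9]1`. The step drawn here, read from left to right, is a retro-Diels-Alder loss of carbon dioxide from the bicyclic adduct of a 2-pyrone and an alkyne.

The reactant, `O=[C:5]1[O:11][C@@H:4]2[CH:3]=[CH:6][C@@:10]1(F)[C:1](C(F)F)=[CH:9]2`, is one molecule with two bridgehead atoms, C4 and C10. Three bridges of two atoms each run between them. One bridge consists of C3 and C6, joined by a double bond. Another consists of C9 and C1, also joined by a double bond. The third is the ester bridge of O11 and C5, in which C5 is a carbonyl carbon bonded to O11 and to C10.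

What sits on these atoms? C10 carries a fluorine atom beside its bonds to C5, C6 and C1. C4, the other bridgehead, carries a hydrogen atom beside its bonds to O11, C3 and C9. C1, the direct neighbour of C10, carries a difluoromethyl group, while C9, C3 and C6 each carry one hydrogen atom. The fluorine and the difluoromethyl group therefore stand on adjacent carbons, the fluorine on a bridgehead and the difluoromethyl group on an alkene carbon. Both bridgeheads are stereocentres as drawn.

Two bonds break: C10-C5 and C4-O11. The drawing shows no bond that forms. These two breaks set C5, O11 and the carbonyl oxygen free as one molecule, `O=[C:5]=[O:11]`, which is carbon dioxide. In it O11-C5 rises to a double bond.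

The six carbons that remain, C1, C10, C6, C3, C4 and C9, make up the ring of `FC(F)[c:1]1[c:10](F)[cH:6][cH:3][cH:4][cH:9]1`, a benzene ring. In the reactant C6-C3 and C1-C9 are drawn double, and C10-C6, C10-C1, C3-C4 and C4-C9 are drawn single; in the product each of them is a bond of the benzene ring. The fluorine on C10 and the difluoromethyl group on C1 keep their places from reactant to product, and the two bridgeheads are stereocentres no longer. The path from the saddle point runs down to this reactant at one end and to the two products at the other.

Energies are electronic, at B3LYP-D3(BJ)/def2-SVP in the gas phase, counted from the minimum at the reactant end of the path; how far a bond has come means the share made of its change in Wiberg bond order between the path's two ends. 13.6 kcal/mol up to the saddle point, -57.6 kcal/mol from end to end of the path. At the saddle point C10-C5 measures 1.78 Å (bond order 0.60) and C4-O11 measures 1.89 Å (bond order 0.47). The 372 steps of its class, computed alike, have a median of 39% for how far the two breaking bonds have come at the saddle point, and eight of ten lie between 36% and 41%; here it is 39% on the mean: this step lies inside that span. Halved at the median of their reaction energies, -53.4 kcal/mol, these steps show a median of 39% at the saddle points of the more downhill half and of 39% in the other half: within a point of each other: in this class the two halves do not part; this step is of the more downhill half. Beside two other classes computed alike, from the most downhill on, each with its median reaction energy and the median of how far the bonds have come at its saddle points: this step's own class, 372 steps: -53.4 kcal/mol, 39%; 511 steps of the kind a 1,3-dipolar cycloaddition of a sulfine (a thiocarbonyl oxide) to an alkene: -32.1 kcal/mol, 37%; 189 steps of the kind a loss of dihydrogen from a five-membered ring (a 1,4-elimination across the ring): +10.5 kcal/mol, 47%. Over the steps of this step's class the bond in C10-C5's place is the further along at the saddle point in 0 of every 100, the one in C4-O11's place in 83; in 17 the two are level or no call can be made; in this step C4-O11 is the further along. In this step's class the bonds have come within 3 points of the class's median in eight of ten or more of the steps: so much to allow for on a next step of the class. At the more reliable ωB97M-V/def2-TZVP the median reaction energy for the 1,3-dipolar cycloaddition of a sulfine to an alkene would be about -28 kcal/mol in place of -32.1 kcal/mol.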